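`C[C:7]1=[C:4](c2ccccc2)[N:2](C)[C:9](=[O:1])[C:8]1=O`

What becomes of the bonds N2-C9 and C9-C8 in `C[C:7]1=[C:4](c2ccccc2)[N:2](C)[C:9](=[O:1])[C:8]1=O>>C[C:7](/[C:4](c1ccccc1)=[N:2]/C)=[C:8]=O.[C-:9]#[O+:1]`, and what stands on each side of the step?

The step drawn here, read from left to right, is a loss of carbon monoxide from a pyrrole-2,3-dione to an imidoylketene.

N2-C9 and C9-C8 break, and these two bonds are the ones that join C9 to the rest of the ring. The product side has no bond between atoms that are unbonded in the reactant; what is new there are multiple bonds between atoms already joined. The reactant is one molecule, a five-membered ring of one nitrogen and four carbons. C9 carries O1 as a carbonyl oxygen, and C8 carries a second carbonyl oxygen, which places two carbonyl carbons side by side. N2 bears a methyl group, C4 a phenyl group and C7 a second methyl group. The ring's carbon-carbon double bond is C7-C4.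

Two molecules stand on the product side. One is carbon monoxide, made of C9 and O1 alone and drawn with a formal negative charge on C9 and a formal positive charge on O1; C9-O1 is a triple bond there. The other is an open chain that runs N2, C4, C7, C8. In it C7-C4 drops to a single bond, and N2-C4 rises to a double bond, which makes an imine unit with the methyl group on its nitrogen and the phenyl group on its carbon. C8-C7 rises to a double bond. C8 now ends the chain as the central carbon of the ketene unit, double-bonded to C7 and to its oxygen.

The class is one in which one molecule becomes two; a reaction energy here is the product side's energy less the reactant side's, taken between the separate, relaxed molecules of the two sides; the geometries, the harmonic frequencies and the energies all come from one level, B3LYP-D3(BJ)/def2-SVP in the gas phase. In electronic energy the reaction energy is 43.1 kcal/mol, with zero-point energy 38.3 kcal/mol: this step's correction comes to -4.8 kcal/mol. Every vibration keeps some energy even at absolute zero, its zero-point energy; where one molecule splits, some of its vibrations turn into translation and rotation of the two parts, which takes from the product side's zero-point energy. Whatever the class, over 8,144 computed steps in which one molecule becomes two, the largest with 24 non-hydrogen atoms, the correction has a median of -3.8 kcal/mol, and four in five lie between -5.0 kcal/mol and -2.4 kcal/mol; where no class is known, take 3.8 kcal/mol off the electronic reaction energy and keep a margin of 1.4 kcal/mol. In this one class 226 steps are counted: median correction -4.8 kcal/mol, four fifths of them between -5.1 kcal/mol and -4.6 kcal/mol; this step lies inside that range. For a further step of the class: take 4.8 kcal/mol off its electronic reaction energy to obtain the one with zero-point energy; margin 0.3 kcal/mol, as far as that range reaches from the median; what the margin covers is the correction's spread, not the error of a reaction energy. Here the rule by the count of molecules yields 39.3 kcal/mol and the calculation 38.3 kcal/mol: a gap of 1.0 kcal/mol, inside that rule's margin of 1.4 kcal/mol. The class's rule on this step: 43.1 kcal/mol less 4.8 kcal/mol gives 38.3 kcal/mol, which is the computed value to the tenth; the nearer estimate is the class's. For steps of this kind the more reliable ωB97M-V/def2-TZVP puts the electronic reaction energy about 11 kcal/mol lower than B3LYP-D3(BJ)/def2-SVP does, which would make it about +32 kcal/mol for this step.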